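Notes to self on the cycloaddition `C1CC1[C:6]#[N+:4][O-:7].CO/[CH:5]=[CH:2]/C#N>>CO[C@@H:5]1[C:6](C2CC2)=[N:4][O:7][C@H:2]1C#N`.

Start with what is drawn. In `C1CC1[C:6]#[N+:4][O-:7]` the carbon C6 carries a cyclopropyl ring and is triply bonded to N4, which bears the formal positive charge; O7 on the other side of N4 bears the negative one. In `CO/[CH:5]=[CH:2]/C#N` the alkene carbons are C5 and C2. C5 holds the methoxy group, C2 holds the cyano group, and the two groups are drawn trans across the double bond. The product `CO[C@@H:5]1[C:6](C2CC2)=[N:4][O:7][C@H:2]1C#N` is a ring of five atoms: C5, C6, N4, O7 and C2, with the cyclopropyl ring still on C6, the methoxy group still on C5 and the cyano group still on C2.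

Bond bookkeeping. C6-C5 forms and O7-C2 forms. C6-N4 drops to a double bond and C5-C2 drops to a single bond. The reacting atoms form a ring of five atoms at the transition state.

Questions I want answered on the way along the path. Do the carbon-carbon and the carbon-oxygen bond close together, or one after the other? Where on the path does the transition state lie? How high is the barrier?

Conventions, said once: barriers are counted from the complex of the two partners; unless something else is named they are given in electronic energy, in the gas phase, at B3LYP-D3(BJ)/def2-SVP. Also, the bond orders are of Wiberg's kind, in the IAO basis and the charges are IAO charges.

Now walk from the reactant end. What to look at near the start of the stretch is how the two atom pairs, C6 with C5 and O7 with C2, stand apart: at 2% of the stretch of the path in which the bonds change the electronic energy at B3LYP-D3(BJ)/def2-SVP in the gas phase is 15.5 kcal/mol above the complex of the two partners, with C6-C5 at 2.44 Å (bond order 0.07), O7-C2 at 2.58 Å (0.04).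

Next, the top of the profile and its place on the path. In the calculation the transition state lies at 35% of the stretch of the path in which the bonds change. The climb to that point comes out as a barrier in electronic energy above the complex of the two partners at B3LYP-D3(BJ)/def2-SVP in the gas phase that comes to 24.2 kcal/mol. A single-point energy on the same geometry gives a barrier in electronic energy above the complex of the two partners at ωB97M-V/def2-TZVP//B3LYP-D3(BJ)/def2-SVP in the gas phase that comes to 26.6 kcal/mol.

Then on to the product side of the saddle point. The thing to check there is again the two closing contacts, length and bond order for each: at 73% of the stretch of the path in which the bonds change the electronic energy at B3LYP-D3(BJ)/def2-SVP in the gas phase is 7.1 kcal/mol above the complex of the two partners, with C6-C5 at 1.61 Å (bond order 0.87), O7-C2 at 1.96 Å (0.61).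

That leaves the question of sequence for the two new bonds. Over the whole stretch, along the path O7-C2 lags behind C6-C5.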